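Student: How high is the barrier for opening this four-membered ring, and how far does the number depend on the level of theory?

Tutor: Start with the drawing: `O=C[C:5]1=[CH:7][C:3](=O)[CH2:8]1>>O=C[C:5]([CH:7]=[C:3]=O)=[CH2:8]`. On the left, C5 carries a formyl group and is double-bonded to C7, C3 carries a doubly bonded oxygen, and C8 is a methylene group joined to both C3 and C5. On the right, C3-C8 is gone. C5-C8 rises to a double bond, C3-C7 rises to a double bond, and C7-C5 drops to a single bond. As drawn, from left to right, this step is an electrocyclic ring opening of a cyclobutenone to a vinylketene.

The saddle point and the minima on both sides were optimised at B3LYP-D3(BJ)/def2-SVP, and every other level here is a single point on those structures. How high does the saddle point stand above the reactant? What does each of the other levels give? Energies are given in electronic energy at B3LYP-D3(BJ)/def2-SVP in the gas phase and a barrier is counted from the reactant at its lowest located minimum, unless something else is named. For the opening of C3-C8, the calculation finds a barrier that comes to 25.4 kcal/mol above the reactant at its lowest located minimum, in electronic energy at B3LYP-D3(BJ)/def2-SVP in the gas phase. Taking away the dispersion term leaves a barrier that comes to 25.9 kcal/mol above the reactant at its lowest located minimum, in electronic energy at B3LYP/def2-SVP//B3LYP-D3(BJ)/def2-SVP in the gas phase. A change of basis set brings a barrier that comes to 24.3 kcal/mol above the reactant at its lowest located minimum, in electronic energy at B3LYP-D3(BJ)/def2-TZVP//B3LYP-D3(BJ)/def2-SVP in the gas phase. Next comes a barrier that comes to 29.0 kcal/mol above the reactant at its lowest located minimum, in electronic energy at M06-2X/6-31G(d)//B3LYP-D3(BJ)/def2-SVP in the gas phase. Its partner with the second basis set has a barrier that comes to 27.7 kcal/mol above the reactant at its lowest located minimum, in electronic energy at M06-2X/def2-TZVP//B3LYP-D3(BJ)/def2-SVP in the gas phase. The last single point yields a barrier that comes to 29.3 kcal/mol above the reactant at its lowest located minimum, in electronic energy at ωB97X-D/6-311+G(d,p)//B3LYP-D3(BJ)/def2-SVP in the gas phase.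

Now the other end of the path: where does the product lie? Here the calculation has a reaction energy that comes to -12.2 kcal/mol between the reactant and the product, each at its lowest located minimum, in electronic energy at B3LYP-D3(BJ)/def2-SVP in the gas phase. The same structures yield a reaction energy that comes to -11.6 kcal/mol between the reactant and the product, each at its lowest located minimum, in electronic energy at B3LYP/def2-SVP//B3LYP-D3(BJ)/def2-SVP in the gas phase, and also a reaction energy that comes to -13.6 kcal/mol between the reactant and the product, each at its lowest located minimum, in electronic energy at B3LYP-D3(BJ)/def2-TZVP//B3LYP-D3(BJ)/def2-SVP in the gas phase. The remaining single points give a reaction energy that comes to -8.5 kcal/mol between the reactant and the product, each at its lowest located minimum, in electronic energy at M06-2X/6-31G(d)//B3LYP-D3(BJ)/def2-SVP in the gas phase, then a reaction energy that comes to -11.3 kcal/mol between the reactant and the product, each at its lowest located minimum, in electronic energy at M06-2X/def2-TZVP//B3LYP-D3(BJ)/def2-SVP in the gas phase. The list closes with a reaction energy that comes to -7.3 kcal/mol between the reactant and the product, each at its lowest located minimum, in electronic energy at ωB97X-D/6-311+G(d,p)//B3LYP-D3(BJ)/def2-SVP in the gas phase.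

How far does each barrier stand from the one at the level of the geometry? Begin with the dispersion term: at B3LYP-D3(BJ)/def2-SVP, in electronic energy, the D3(BJ) dispersion term moves the barrier, counted from the reactant at its lowest located minimum, by 0.5 kcal/mol: the two values count as about the same. For the basis set, going from B3LYP-D3(BJ)/def2-SVP to B3LYP-D3(BJ)/def2-TZVP//B3LYP-D3(BJ)/def2-SVP, in electronic energy in the gas phase, lowers the barrier, counted from the reactant at its lowest located minimum, by 1.1 kcal/mol. Among the remaining levels, going from B3LYP-D3(BJ)/def2-SVP to M06-2X/6-31G(d)//B3LYP-D3(BJ)/def2-SVP, in electronic energy in the gas phase, raises the barrier, counted from the reactant at its lowest located minimum, by 3.6 kcal/mol. Likewise, going from B3LYP-D3(BJ)/def2-SVP to M06-2X/def2-TZVP//B3LYP-D3(BJ)/def2-SVP, in electronic energy in the gas phase, raises the barrier, counted from the reactant at its lowest located minimum, by 2.3 kcal/mol. Last of all, going from B3LYP-D3(BJ)/def2-SVP to ωB97X-D/6-311+G(d,p)//B3LYP-D3(BJ)/def2-SVP, in electronic energy in the gas phase, raises the barrier, counted from the reactant at its lowest located minimum, by 3.9 kcal/mol.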